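I start with the groups that sit on the reacting atoms, and all of them can be read off the drawing: `C[C:2](=[O:5])[O:9][C@@H:8](C(=O)C(F)(F)F)[CH3:7]>>C[C:2]([OH:5])=[O:9].O=C(C(F)(F)F)[CH:8]=[CH2:7]`. As drawn, from left to right, this step is an ester pyrolysis (syn elimination of an acid from a carboxylic or carbonic ester).

The starting molecule, `C[C:2](=[O:5])[O:9][C@H:8]([CH3:7])C(=O)C(F)(F)F`, is an acetate ester of a secondary alcohol. C2 is the ester carbonyl carbon: it carries a methyl group, a double bond to O5 and a single bond to O9. O9 links C2 to C8, the alcohol carbon. C8 is a stereocentre with four different substituents: O9, one hydrogen, the methyl carbon C7, and a ketone carbonyl carbon that in turn bears a trifluoromethyl group. That ketone group stays on C8 throughout the step. C7 carries three hydrogens, and H7 is one of them.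

The ester carbonyl oxygen O5 is the atom that takes up H7: the H7-O5 bond forms and the H7-C7 bond breaks. The C8-O9 bond also breaks, which cuts the ester oxygen from the alcohol carbon. C7-C8 rises to a double bond, O9-C2 rises to a double bond, and C2-O5 drops to a single bond. At the saddle point, H7, O5, C2, O9, C8 and C7 form a ring of six atoms, with the ketone carbonyl group s-cis to the forming C7-C8 double bond.

Two molecules come out. One is acetic acid, `C[C:2](=[O:9])[OH:5]`, in which O5 now bears the former H7. The other is `[CH2:7]=[CH:8]C(=O)C(F)(F)F`, a vinyl ketone with a trifluoromethyl group, in which C7 is a methylene end and the stereocentre is gone.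

Electronic energies in the gas phase, barriers from the reactant at its lowest located minimum; both levels on geometries from B3LYP-D3(BJ)/def2-SVP. -0.4 kcal/mol: by so much this step's barrier moves from B3LYP/def2-SVP, 47.5 kcal/mol, to B3LYP-D3(BJ)/def2-SVP, 47.1 kcal/mol. Its class, 95 steps computed alike, has a median of -0.2 kcal/mol for that change, with eight of ten from -1.1 kcal/mol to +0.7 kcal/mol: this step lies inside that span. Between B3LYP/def2-SVP and B3LYP-D3(BJ)/def2-SVP the class's median move is small, -0.2 kcal/mol: on a next step of this class computed alike it is the allowance that counts: 0.9 kcal/mol around the barrier at B3LYP/def2-SVP with the median added, as in eight of ten or more of these steps. For this step the sum is 47.3 kcal/mol and the barrier at B3LYP-D3(BJ)/def2-SVP 47.1 kcal/mol: 0.2 kcal/mol apart, within the allowance; without the median added the miss is 0.4 kcal/mol; this step is itself among the 95 steps counted.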